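The scheme as drawn is `C[c:2]1[n:7][n:9][c:8](-c2ccc(C(=O)NCCN3C(=O)S/C(=C\c4cccc([N+](=O)[O-])c4)C3=O)cc2)[n:4][n:10]1.C1C[CH:1]=[CH:3]1>>C[C@:2]12[N:7]=[N:9][C@:8](c3ccc(C(=O)NCCN4C(=O)S/C(=C\c5cccc([N+](=O)[O-])c5)C4=O)cc3)([N:4]=[N:10]1)[C@H:3]1CC[C@@H:1]21`. On the left, the substrate holds a six-membered ring of two carbons and four nitrogens, running C2, N7, N9, C8, N4, N10. C2 carries a methyl group. C8 carries a benzene ring, and across that ring an amide leads through a two-carbon chain to a five-membered ring with sulfur in it, which bears a nitrophenyl group through a carbon-carbon double bond. The other partner is the cyclobutene, a four-membered ring with its one double bond between C1 and C3.

The drawing shows a cycloaddition of an alkene to a tetrazine, as far as the bicycle that still holds nitrogen.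

Reading the two sides against each other, two bonds form: C8-C3 and C2-C1. C3-C1 becomes single. N7-N9 and N4-N10 rise to double bonds. All of the far side of the substrate, from the amide to the nitrophenyl group, is drawn the same on both sides.

The forecaster was given the structures, the changing bonds, the method and the questions, and no number. The forecaster reasoned that the four ring nitrogens would lower the acceptor orbital of the substrate. It thought that the small ring of the cyclobutene would make C1 and C3 easier to pyramidalize. It judged that this alkene would be less activated than the most reactive partners of a tetrazine. The forecaster thought that the methyl group on C2 would slightly deactivate the ring, and that the aryl group on C8 would offset this to a small extent. It assumed that the far end of the substrate would have almost no direct electronic effect.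

For the transition state, the forecaster reasoned that a symmetric alkene and two similar ring carbons would give forming bonds close in length. It thought that pyramidalizing C8 would cost some conjugation with the aryl ring, and it reasoned that C2 would be easier to bend with only a methyl group on it. It expected C2-C1 to be slightly the shorter bond. It guessed one figure for the barrier and one for each forming bond.

Behind both energies and geometries stands OrbMol v2 (a neural network potential). The potential was built to copy ωB97M-V with def2-TZVPD. A small network taught on like steps at the potential's target DFT level corrected geometries and energies alike. The zero is the complex of both partners, with gas-phase electronic energy.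

For this step the calculation shows a 14.6 kcal/mol barrier. The blind guess of 15.0 kcal/mol for the barrier proved 0.4 kcal/mol too high. The step as a whole comes with a -24.8 kcal/mol reaction energy, from the first minimum to the last. Just one starting conformer and arrangement of the partners was followed.

Next comes the picture at the transition state, bond by bond. Here GFN2-xTB provided the Wiberg bond orders and the charges. The two new bonds show a bond order of 0.28 for C8-C3 at the transition state and a bond order of 0.31 for C2-C1. The double bond of the cyclobutene has a bond order of 1.52 for C3-C1. In the ring of the substrate, the two bonds at C8 carry a bond order of 1.23 for N9-C8 and a bond order of 1.22 for C8-N4. The two bonds at C2 carry a bond order of 1.23 for C2-N7 and a bond order of 1.23 for C2-N10. The two nitrogen pairs stand at a bond order of 1.54 for N7-N9 and a bond order of 1.54 for N4-N10.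

Now the distances. The product has C8-C3 of length 1.55 Å at the product end and C2-C1 at 1.54 Å at the path's end. The computed saddle point has a C8-C3 distance of 2.17 Å. The forecast of 2.25 Å for C8-C3 ended up 0.08 Å too long. For the bond at the methyl-bearing carbon, the same structure has C2-C1 of length 2.13 Å at the transition state. The forecast of 2.18 Å for C2-C1 ended up 0.05 Å too long.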